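`COC(=O)[C:8](C#N)=[N+:5]=[N-:4].CC[C:3](C)=[S:9]`

Take the ring of five atoms in which the bonds change, C3, N4, N5, C8 and S9, in the reaction as drawn: `COC(=O)[C:8](C#N)=[N+:5]=[N-:4].CC[C:3](C)=[S:9]>>CC[C@:3]1(C)[N:4]=[N:5][C@@:8](C#N)(C(=O)OC)[S:9]1`.

As drawn, from left to right, this step is a 1,3-dipolar cycloaddition of a diazo compound to a thiocarbonyl group.

What do you have on the left? The diazo compound `COC(=O)[C:8](C#N)=[N+:5]=[N-:4]` holds C8, N5 and N4 in a chain, with a formal plus charge on N5 and a formal minus charge on N4. The cyano group and the methyl ester group stand on C8. Its partner is `CC[C:3](C)=[S:9]`, in which C3 is double-bonded to the sulfur atom S9. A methyl group and an ethyl group stand on C3.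

And on the right? You see a single molecule, `CC[C@:3]1(C)[N:4]=[N:5][C@@:8](C#N)(C(=O)OC)[S:9]1`, and its ring holds all five of those atoms. Which end of the diazo chain goes to which atom of the partner? C8-S9 forms at one end, and N4-C3 forms at the other, which gives you two new bonds, each joining the two molecules of the left side.

What is gone? C8-N5 drops to a single bond, and S9-C3 drops to a single bond. The formal charges on N5 and N4 are gone as well. C3 and C8 are now stereocentres, and the product is drawn as one stereoisomer, with the configuration given at both.

A single level serves throughout, B3LYP-D3(BJ)/def2-SVP in the gas phase, for geometries and harmonic frequencies too; for both reaction energies the reactant side's energy is taken off the product side's: a difference between the separate, relaxed molecules of the two sides; throughout this class two molecules become one; free energies are for ideal gases at 298.15 K, each species at 1 atm.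

This step has an electronic reaction energy of -19.9 kcal/mol; in free energy it stands at -3.0 kcal/mol: a correction of +16.9 kcal/mol.

+15.2 kcal/mol is the entropy term by itself: two freely moving molecules have become one, which trades translation and rotation for vibration; beside the entropy term stands +1.7 kcal/mol of zero-point energy and thermal enthalpy.

For the 22,021 computed steps of whatever class in which two molecules become one, the largest with 28 non-hydrogen atoms, the median correction is +18.1 kcal/mol, four in five from +16.1 kcal/mol to +19.7 kcal/mol; for a similar step of a class not counted here: add 18.1 kcal/mol to its electronic reaction energy; margin 2.0 kcal/mol. That count is mostly of cycloadditions, though, and a whole class of any kind can lie outside its margin, often at about 15 kcal/mol.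

Narrowed to this class (71 counted steps) the median correction is +17.6 kcal/mol and four in five fall between +16.5 kcal/mol and +18.5 kcal/mol; the step told here stands inside that range.

The reaction energy in free energy of a further step of this class is estimated by its electronic reaction energy plus 17.6 kcal/mol, the margin being 1.1 kcal/mol, as far as that range reaches from the median; a margin here is on the correction alone, not on the reaction energy's own accuracy.

On this step the coarser rule gives -1.8 kcal/mol against -3.0 kcal/mol computed: 1.2 kcal/mol apart, inside the coarser rule's margin of 2.0 kcal/mol.

The class's rule yields -19.9 kcal/mol plus 17.6 kcal/mol, that is -2.3 kcal/mol, and leaves 0.7 kcal/mol to the computed -3.0 kcal/mol: inside the class's margin of 1.1 kcal/mol; of the two the class's rule lands nearer.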